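Question: for the hydrogen shift `c1ccc([C:3]2=[CH:7][CH:9]=[CH:8]C[CH2:2]2)cc1>>c1ccc([C:3]2=[CH:2]C[CH2:8][CH:9]=[CH:7]2)cc1`, how high is the barrier, and how does the number depend on the level at which it is evaluated?

Answer. One bond has to be made and one has to be broken: H2-C8 forms and H2-C2 breaks. H2 starts on C2, a saturated ring carbon next to the phenyl-bearing C3, and ends on C8, the other end of the diene. The four carbons of that diene are C3, C7, C9 and C8, and the double bonds have to move along with the hydrogen. C2-C3 rises to a double bond and C7-C9 rises to a double bond. C3-C7 drops to a single bond and C9-C8 drops to a single bond. The reactant `[CH:9]1=[CH:8]C[CH2:2][C:3](c2ccccc2)=[CH:7]1` and the product `[CH:9]1=[CH:7][C:3](c2ccccc2)=[CH:2]C[CH2:8]1` are both six-membered rings with a conjugated diene and a phenyl group on C3. They differ in where the diene lies relative to that phenyl group.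

Three questions are open. How much energy does the saddle point cost? Does the reaction energy separate two isomers built so alike? How does each answer differ when other levels are applied to the same optimised structures?

A convention comes in ahead of any energy: the level is B3LYP-D3(BJ)/def2-SVP in the gas phase and the energies are given in electronic energy, unless something else is named; a barrier is counted from the reactant at its lowest located minimum. The saddle point and both minima were optimised there, and every other level is a single point on those structures.

For the cost of moving H2, the barrier in electronic energy above the reactant at its lowest located minimum in the gas phase, always with the saddle point and the minima on both sides as optimised at B3LYP-D3(BJ)/def2-SVP, comes to 44.5 kcal/mol at B3LYP-D3(BJ)/def2-SVP, 45.2 kcal/mol at B3LYP/def2-SVP, 45.0 kcal/mol at B3LYP-D3(BJ)/def2-TZVP, 42.7 kcal/mol at PBE0-D3(BJ)/def2-SVP and 45.7 kcal/mol at ωB97X-D/def2-SVP.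

Now the two isomers. At the geometry's own level the calculation finds a 1.6 kcal/mol reaction energy in electronic energy between the separate, relaxed molecules of the two sides at B3LYP-D3(BJ)/def2-SVP in the gas phase. Leaving out the dispersion term gives a 1.5 kcal/mol reaction energy in electronic energy between the separate, relaxed molecules of the two sides at B3LYP/def2-SVP//B3LYP-D3(BJ)/def2-SVP in the gas phase. The triple-zeta basis set yields a 1.3 kcal/mol reaction energy in electronic energy between the separate, relaxed molecules of the two sides at B3LYP-D3(BJ)/def2-TZVP//B3LYP-D3(BJ)/def2-SVP in the gas phase. The next level returns a 1.5 kcal/mol reaction energy in electronic energy between the separate, relaxed molecules of the two sides at PBE0-D3(BJ)/def2-SVP//B3LYP-D3(BJ)/def2-SVP in the gas phase. The remaining one has a 1.0 kcal/mol reaction energy in electronic energy between the separate, relaxed molecules of the two sides at ωB97X-D/def2-SVP//B3LYP-D3(BJ)/def2-SVP in the gas phase.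

The shifts of the barrier come next, in the same order of levels. For the dispersion term, at B3LYP-D3(BJ)/def2-SVP, in electronic energy, the D3(BJ) dispersion term moves the barrier, counted from the reactant at its lowest located minimum, by 0.7 kcal/mol, which counts as about the same. For the change of basis set, set against B3LYP-D3(BJ)/def2-SVP, B3LYP-D3(BJ)/def2-TZVP//B3LYP-D3(BJ)/def2-SVP moves the barrier, counted from the reactant at its lowest located minimum, by 0.5 kcal/mol, which counts as about the same, both in electronic energy in the gas phase. Then the two other functionals, each with the basis set of the geometry. Set against B3LYP-D3(BJ)/def2-SVP, PBE0-D3(BJ)/def2-SVP//B3LYP-D3(BJ)/def2-SVP lowers the barrier, counted from the reactant at its lowest located minimum, by 1.9 kcal/mol, both in electronic energy in the gas phase. Set against B3LYP-D3(BJ)/def2-SVP, ωB97X-D/def2-SVP//B3LYP-D3(BJ)/def2-SVP raises the barrier, counted from the reactant at its lowest located minimum, by 1.1 kcal/mol, both in electronic energy in the gas phase.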